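I begin with the drawing: `Fc1ccc([C:8]#[N+:5][CH2-:1])cc1.C/[CH:3]=[CH:2]\CC#N>>C[C@H:3]1[C:8](c2ccc(F)cc2)=[N:5][CH2:1][C@H:2]1CC#N`. C8 carries the para-fluorophenyl group and is triply bonded to N5, which bears the plus charge. C1 is a methylene end on N5, and it bears the minus charge. In the other partner, C3 and C2 share the double bond. C3 carries a methyl group. C2 carries a methylene that holds the cyano group. I pair the ends as drawn: two bonds form, C8-C3 and C1-C2. C3-C2 drops to a single bond, and C8-N5 drops to a double bond. The product as drawn is a five-membered ring with one nitrogen in it.

As drawn, from left to right, this step is a 1,3-dipolar cycloaddition of a nitrile ylide to an alkene.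

Now I fix the structures. The saddle point and the minima on both sides were optimised at B3LYP-D3(BJ)/def2-SVP. Every other level is a single point on those structures. Two questions stand open for me. How high is this saddle point at each level? How far does each value lie from the one at the geometry's own level?

Energies are given in electronic energy at B3LYP-D3(BJ)/def2-SVP in the gas phase and a barrier is counted from the separated molecules, unless something else is named.

I start at the geometry's own level, where the calculation finds a barrier of 2.3 kcal/mol in electronic energy above the separated molecules at B3LYP-D3(BJ)/def2-SVP in the gas phase. I take the other levels one at a time. The next single point gives this saddle point a barrier of 1.0 kcal/mol in electronic energy above the separated molecules at B3LYP-D3(BJ)/6-31G(d)//B3LYP-D3(BJ)/def2-SVP in the gas phase. Starting from the complex, I write down a barrier of 10.2 kcal/mol in electronic energy above the complex of the two partners at B3LYP-D3(BJ)/6-31G(d)//B3LYP-D3(BJ)/def2-SVP in the gas phase. The depth of the complex is no sharp number here: in a double-zeta basis close partners borrow each other's basis functions, and that lowers both the complex and the transition state by a few kcal/mol against the separated molecules.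

I turn to the next basis set. Its single point comes to a barrier of 4.5 kcal/mol in electronic energy above the separated molecules at B3LYP-D3(BJ)/def2-TZVP//B3LYP-D3(BJ)/def2-SVP in the gas phase. One other functional remains. With it I have a barrier of 3.1 kcal/mol in electronic energy above the separated molecules at M06-2X/6-31G(d)//B3LYP-D3(BJ)/def2-SVP in the gas phase.

Now the product side, in the same sequence. The geometry's own level has a reaction energy that comes to -72.2 kcal/mol in electronic energy between the separate, relaxed molecules of the two sides at B3LYP-D3(BJ)/def2-SVP in the gas phase. The next single point has a reaction energy that comes to -75.4 kcal/mol in electronic energy between the separate, relaxed molecules of the two sides at B3LYP-D3(BJ)/6-31G(d)//B3LYP-D3(BJ)/def2-SVP in the gas phase. I note a reaction energy that comes to -66.8 kcal/mol in electronic energy between the separate, relaxed molecules of the two sides at B3LYP-D3(BJ)/def2-TZVP//B3LYP-D3(BJ)/def2-SVP in the gas phase. The remaining functional gives a reaction energy that comes to -82.2 kcal/mol in electronic energy between the separate, relaxed molecules of the two sides at M06-2X/6-31G(d)//B3LYP-D3(BJ)/def2-SVP in the gas phase.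

That leaves the second question, and I keep the same sequence for it. Set against B3LYP-D3(BJ)/def2-SVP, B3LYP-D3(BJ)/6-31G(d)//B3LYP-D3(BJ)/def2-SVP lowers the barrier, counted from the separated molecules, by 1.3 kcal/mol; both barriers are in electronic energy in the gas phase. I take the next basis set. Set against B3LYP-D3(BJ)/def2-SVP, B3LYP-D3(BJ)/def2-TZVP//B3LYP-D3(BJ)/def2-SVP raises the barrier, counted from the separated molecules, by 2.2 kcal/mol; both barriers are in electronic energy in the gas phase. I finish with the other functional. Set against B3LYP-D3(BJ)/def2-SVP, M06-2X/6-31G(d)//B3LYP-D3(BJ)/def2-SVP moves the barrier, counted from the separated molecules, by 0.8 kcal/mol: the two values count as about the same; both barriers are in electronic energy in the gas phase. Outside that comparison, ωB97M-V/def2-TZVP, which benchmarks usually find more accurate, gives this step a reaction energy of -78.6 kcal/mol on the same geometries. ωB97M-V/def2-TZVP also gives this step a barrier of 5.8 kcal/mol above the separated molecules, though there it is not clearly the better level.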